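Take `C=[C:8](C)[N:4](C)/[CH:9]=[N:7]/N>>C=[C:8](C)[N:7](N)/[CH:9]=[N:4]/C`. In this step a carbon-nitrogen bond forms, a carbon-nitrogen bond breaks, a carbon-nitrogen single bond becomes a double bond and a carbon-nitrogen double bond becomes a single bond; the steps of its class, steps that start from one molecule, taken from two public data sets and computed anew, all share this pattern of bonds between the same elements. In the steps of one class the same bonds change and the same ones share an atom; the members have at most 9 non-hydrogen atoms. C8-N7 has to be made and N4-C8 has to be broken. The reactant is an open chain holding three nitrogen atoms. C8 bears a methyl group and a methylene end, joined to it by a carbon-carbon double bond, and its remaining bond goes to N4. N4 has three single bonds: one to C8, one to a methyl group and one to C9. C9 carries one hydrogen and stands between the two reacting nitrogens. N7 is double-bonded to C9 and bears an amino group through a nitrogen-nitrogen single bond. The carbon C8, with its methyl group and methylene end, has to pass from N4 to N7. At the saddle point the reacting atoms C8, N4, C9 and N7 form a ring of four atoms. N4-C9 rises to a double bond and C9-N7 drops to a single bond. In the product N7 bears C8, C9 and the amino group, all through single bonds, while N4 bears its methyl group and the new double bond to C9. Both barriers are electronic energies in the gas phase, counted from the minimum at the reactant end of the path, on geometries from B3LYP-D3(BJ)/def2-SVP. This step's barrier is 58.5 kcal/mol at B3LYP/def2-SVP and 58.4 kcal/mol at B3LYP-D3(BJ)/def2-SVP: it moves by -0.1 kcal/mol. The 83 steps of its class computed alike show 0.0 kcal/mol in the median for that change, eight of ten between -0.8 kcal/mol and +0.7 kcal/mol: this step lies inside that span. The class's median move is small, 0.0 kcal/mol, so it is the allowance that counts; for a next step of this class computed alike, add the class's median to its barrier at B3LYP/def2-SVP and allow 0.8 kcal/mol either way for the barrier at B3LYP-D3(BJ)/def2-SVP: eight of ten or more of the counted steps lay inside. With nothing added this step's barriers at B3LYP/def2-SVP and at B3LYP-D3(BJ)/def2-SVP lie 0.1 kcal/mol apart; the class's median added gives a sum of 58.5 kcal/mol, 0.1 kcal/mol away: within the allowance. This step belongs to the 83 steps counted.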